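`CCC[C:6]#[N+:5][S-:9].c1cc([C:1]#[CH:2])ccn1`

A propyl group sits on C6 and a pyridine ring on C1 in `CCC[C:6]#[N+:5][S-:9].c1cc([C:1]#[CH:2])ccn1>>CCC[c:6]1[n:5][s:9][c:1](-c2ccncc2)[cH:2]1`. The propyl chain is joined to C6 through its terminal carbon, and C6 carries no other substituent. C6 is triply bonded to N5, N5 is singly bonded to S9, and S9 ends this chain of three atoms. The drawing gives N5 a positive formal charge and S9 a negative one, so the molecule as a whole is neutral. In the other molecule, C1 is triply bonded to C2, and C2 carries a hydrogen. The pyridine ring is attached to C1 through the ring carbon opposite its nitrogen, and that ring looks the same on both sides of the arrow.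

Reading across the arrow, two bonds form, C6-C2 and S9-C1, and none breaks. The drawn product holds a new five-membered ring with nitrogen and sulfur side by side. In that ring C6, next to N5, keeps the propyl group; C1, next to S9, keeps the pyridine ring; and C2, between C6 and C1, keeps its hydrogen. As drawn, from left to right, this step is a 1,3-dipolar cycloaddition of a nitrile sulfide to an alkyne.

Now the terms for everything that comes next. Unless something else is named, an energy here is an electronic energy at B3LYP-D3(BJ)/def2-SVP in the gas phase, and a barrier is counted from the complex of the two partners. By bond order is meant the Wiberg bond order in the IAO basis.

The path runs in one stage. Where on it does the transition state lie? The transition state comes at 18% of the stretch of the path in which the bonds change. Judged by how far the bond changes have come, the transition state is early.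

How high is that transition state? The climb comes out as a 12.4 kcal/mol barrier in electronic energy above the complex of the two partners at B3LYP-D3(BJ)/def2-SVP in the gas phase. Beside it stands a 15.8 kcal/mol barrier in electronic energy above the complex of the two partners at ωB97M-V/def2-TZVP//B3LYP-D3(BJ)/def2-SVP in the gas phase.

The pairs to watch are C6 with C2 and S9 with C1. What distances and bond orders do these two pairs show on the far side of the barrier? At 25% of the stretch of the path in which the bonds change the electronic energy at B3LYP-D3(BJ)/def2-SVP in the gas phase is 11.4 kcal/mol above the complex of the two partners, with C6-C2 at 2.10 Å (bond order 0.38), S9-C1 at 2.85 Å (0.23).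

S9 and C1 are the atoms that carry the negative formal charge and the pyridine ring in the drawing. What do the same two pairs show at a point closer to the ring of the drawn product? At 74% of that stretch the energy is -35.3 kcal/mol, with C6-C2 at 1.50 Å (bond order 1.09), S9-C1 at 2.27 Å (0.82).

At 74% of that stretch the path is not yet at its end: the energy there lies 38.2 kcal/mol above the minimum at the product end of the path. The step has a reaction energy of -73.5 kcal/mol in electronic energy between the minima at the two ends of the path at B3LYP-D3(BJ)/def2-SVP in the gas phase.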